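Given `CO[B:5](OC)[CH2:3]/[CH:1]=[CH:4]/Cl.FC(F)C[CH:6]=[O:9]>>CO[B:5](OC)[O:9][C@@H:6](CC(F)F)[C@@H:4](Cl)[CH:1]=[CH2:3]`, what happens to C4-C6, B5-O9 and C3-B5, what stands at the reacting atoms, and what margin belongs on a further step of this class? As drawn, from left to right, this step is an allylboration of an aldehyde. C4-C6 and B5-O9 are the new bonds on the product side, and C3-B5 is gone. In the same step C1-C3 rises to a double bond, C4-C1 drops to a single bond, and O9-C6 drops to a single bond. The left side holds two molecules. The boron compound `CO[B:5]([CH2:3]/[CH:1]=[CH:4]/Cl)OC` has B5 bonded to two methoxy groups and to C3, a methylene carbon. C3 is bonded to C1, and C1 carries the double bond to C4. C4 bears one hydrogen and the chlorine atom, and the double bond is drawn trans, with C3 and the chlorine on opposite sides. The aldehyde `[O:9]=[CH:6]CC(F)F` has its carbonyl carbon C6 doubly bonded to O9. C6 bears one hydrogen and a methylene group, and that methylene group carries a difluoromethyl group. The right side holds one molecule, `[CH2:3]=[CH:1][C@H:4](Cl)[C@H:6](CC(F)F)[O:9][B:5](OC)OC`. Its B5 is bonded to three oxygen atoms: those of the two methoxy groups and O9. O9 is bonded to C6, which bears its hydrogen, the methylene group with the difluoromethyl group, and C4. C4 bears a hydrogen, the chlorine atom and C1, and C1 is doubly bonded to C3, the terminal methylene end of the alkene. C4 and C6 are stereocentres in the product, each drawn with a defined configuration. One set of geometries, optimised at B3LYP-D3(BJ)/def2-SVP, serves both levels; electronic energies in the gas phase are used throughout; by reaction energy is meant the difference between the separate, relaxed molecules of the two sides. From M06-2X/def2-TZVP to ωB97M-V/def2-TZVP this step's reaction energy goes from -48.2 kcal/mol to -46.3 kcal/mol; the shift is +1.9 kcal/mol. In this class, with 98 steps counted, the shift has its median at +2.6 kcal/mol; +2.1 kcal/mol to +3.1 kcal/mol holds eight of ten; this step is among those counted and lies under that span. On a further step of the class, its reaction energy at M06-2X/def2-TZVP plus 2.6 kcal/mol stands for the one at ωB97M-V/def2-TZVP, with a margin of 0.5 kcal/mol (how far that span reaches from its median); the margin is on the shift between the two levels alone, not on how accurate either level is. Applied to this step, the rule turns -48.2 kcal/mol into -45.6 kcal/mol (plus 2.6 kcal/mol), against -46.3 kcal/mol at ωB97M-V/def2-TZVP, 0.7 kcal/mol away, outside the margin.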